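Which bonds have to go in `O=C(C(F)(F)F)[C:2]1=[CH:5][C:1](=[O:8])[C:10](=[O:7])[O:9]1>>O=C(C(F)(F)F)[C:2]([CH:5]=[C:1]=[O:8])=[O:9].[C-:10]#[O+:7]`, and what stands on each side once they have gone?

The step drawn here, read from left to right, is a loss of carbon monoxide from a furan-2,3-dione to an alpha-oxoketene.

Two bonds break, O9-C10 and C10-C1. Between atoms that start apart, none forms. The reactant is a five-membered ring with one ring oxygen. Within it, O9 is joined to C2 and C10, and C10 carries O7 as a carbonyl oxygen. C10 is also joined to C1, which carries O8 as a carbonyl oxygen. C5 bears one hydrogen and links C1 to C2 through the double bond C5-C2, and C2 bears the trifluoroacetyl group. Two molecules stand on the product side. One is an open chain with the ketene carbon C1 at its end, bonded to O8 and to C5, while C2 is a ketone carbon between C5 and the trifluoroacetyl group. The other is carbon monoxide, made of C10 and O7 and drawn with a negative charge on C10 and a positive charge on O7. Between the two sides, O9-C2 rises to a double bond, C1-C5 rises to a double bond, C5-C2 drops to a single bond, and C10-O7 rises to a triple bond.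

One set of geometries, optimised at B3LYP-D3(BJ)/def2-SVP, serves both levels; the comparison is of electronic energies in the gas phase; each reaction energy is taken between the separate, relaxed molecules of the two sides. For this step the calculation gives a reaction energy of 11.8 kcal/mol at B3LYP/def2-SVP and of 14.4 kcal/mol at B3LYP-D3(BJ)/def2-SVP; the shift is +2.6 kcal/mol. Within the class, over 350 counted steps, the same change of level shifts the reaction energy by +3.0 kcal/mol in the median, by +2.6 kcal/mol to +3.2 kcal/mol in eight of ten; among those counted, this step lies at the lower end of that span. On a further step of the class, the reaction energy at B3LYP-D3(BJ)/def2-SVP is estimated as the one at B3LYP/def2-SVP plus 3.0 kcal/mol, with a margin of 0.4 kcal/mol, as far as that span reaches from the median; the margin is on the shift between the two levels alone, not on how accurate either level is. This step by the rule: 11.8 kcal/mol plus 3.0 kcal/mol comes to 14.8 kcal/mol; the calculation at B3LYP-D3(BJ)/def2-SVP has 14.4 kcal/mol; the difference, 0.4 kcal/mol, is inside the margin.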